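Start with the two molecules as drawn: the chloro member `N#C[C:10]1=[C:4](C#N)[C@@:2]2(Cl)[CH:5]=[CH:11][C@@H:7]1[CH2:6][CH2:3]2` and the cyano member `N#C[C:10]1=[C:4](C#N)[C@:2]2(C#N)[CH:5]=[CH:11][C@H:7]1[CH2:6][CH2:3]2`. Each is a bicyclic skeleton with two bridgehead carbons, C2 and C7. C7 carries a hydrogen. C2 carries the group that varies, a chlorine atom in one member and a cyano group in the other. Next to C2 stands C4, and C4 is double-bonded to C10; each of these two carbons bears a cyano group of its own. The second double bond joins C5 and C11, and the saturated bridge runs through C3 and C6. The reaction as drawn for the chloro member is `N#C[C:4]1=[C:10](C#N)[C@@H:7]2[CH:11]=[CH:5][C@@:2]1(Cl)[CH2:3][CH2:6]2>>N#C[c:4]1[c:2](Cl)[cH:5][cH:11][cH:7][c:10]1C#N.[CH2:6]=[CH2:3]`. Both members do the same thing: C2-C3 breaks, C7-C6 breaks, ethylene leaves and a benzene ring with its substituents remains. So the one change sits directly on an atom that loses a bond.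

From the structures one would expect C2 to go from tetrahedral to trigonal and to pick up pi character as the new ring assembled. The forecaster reasoned that a cyano group on C2 would conjugate with this forming pi system and accept electron density from it. The forecaster thought that the lone pairs of a chlorine would interact only weakly with the forming ring. It argued, mistakenly, that donation into a ring pulled on by two other cyano groups would be unwelcome at the transition state; such an electron-poor ring in fact accepts donation more readily. It concluded that the cyano member should gain more stabilization from reactant to transition state. The forecaster expected the cyano member to have the lower barrier by a small but clear margin.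

What follows is electronic energy at ωB97M-V/def2-TZVP on geometries from B3LYP-D3(BJ)/def2-SVP in the gas phase, with each barrier counted from the reactant at its lowest located minimum, wherever nothing else is named. On the order of the two members, the blind forecast that the cyano member would have the lower barrier holds: the barrier in electronic energy above the reactant at its lowest located minimum at ωB97M-V/def2-TZVP//B3LYP-D3(BJ)/def2-SVP in the gas phase for the chloro member, 36.5 kcal/mol, is higher than that for the cyano member, 34.9 kcal/mol. The blind forecast of 1.5 kcal/mol for the gap by which the cyano member would lie below the other, both barriers taken in electronic energy above the reactant at its lowest located minimum at ωB97M-V/def2-TZVP//B3LYP-D3(BJ)/def2-SVP in the gas phase, came out 0.1 kcal/mol too small, which counts as a hit. Starting from the chloro member, the barrier in electronic energy above the reactant at its lowest located minimum at ωB97M-V/def2-TZVP//B3LYP-D3(BJ)/def2-SVP in the gas phase of the chloro member lies 1.6 kcal/mol above that of the cyano member.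

Now to the two transition states. The bond orders are of Wiberg's kind, in the IAO basis and the charges are IAO charges, at B3LYP-D3(BJ)/def2-SVP. The changed group sits on C2, and the breaking bond at that carbon is C2-C3, with C7-C6 as the other one to ask about. C2-C3 and C7-C6 are about equally far along at the transition state of the chloro member. Set side by side, the two members are about the same in the mean share of their change in bond order that the two breaking bonds have made, the charge on C7, the charge on C6, the charge on C3 and the synchronicity, all at the transition state. As for the place on the path, the transition state is central in both members. At the carbon that carries the changed group, the charge on C2 at the transition state of the chloro member, 0.03 e, is more positive than that at the transition state of the cyano member, -0.01 e. At the end of the step, with ethylene gone, the reaction energy in electronic energy between the separate, relaxed molecules of the two sides at ωB97M-V/def2-TZVP//B3LYP-D3(BJ)/def2-SVP in the gas phase for the cyano member, 5.2 kcal/mol, and that for the chloro member, 6.0 kcal/mol, are about the same. One more pair of barriers closes the comparison: the barrier in electronic energy above the reactant at its lowest located minimum at B3LYP-D3(BJ)/def2-SVP in the gas phase for the cyano member, 27.6 kcal/mol, is lower than that for the chloro member, 29.9 kcal/mol.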